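How high is the barrier that this amide must cross when it turns? We put the molecule on the board: `c1ccccc1[C@]1(CO[C@H](C)c2cc(cc(C(F)(F)F)c2)C(F)(F)F)C[C@:2]([C:3]([N:6]2[CH2:1]CCC[CH2:4]2)=[O:5])(N)C1`. The motion is a rotation about the bond from carbon to nitrogen in a tertiary amide. We take C3-N6 as our axis and read outward from each end. C3 has three neighbours: O5, N6 and C2. C2 belongs to a cyclobutane ring and also carries a primary amino group. Across that ring, the opposite carbon bears a phenyl group and a methylene arm, while the remaining two ring carbons are methylene groups. The arm runs through an ether oxygen to a benzylic carbon, which holds a methyl group and an aryl ring with two trifluoromethyl groups. N6 also has three neighbours: C3, C1 and C4. It carries no hydrogen, and C1 and C4 are the two methylene carbons of a piperidine ring that begins and ends at N6. The neural network potential OrbMol v2 yielded both energies and geometries.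

The drawing leaves several things open. Which of the two ring carbons faces O5 at each end of the motion? By which route do they pass it? Does N6 keep its three bonds in one plane on the way over? What becomes of C3-N6 itself, and of the other bonds at C3? Does anything beyond the amide go along?

We begin with the first question. Before the turn C4 stands on the side of O5, and after the turn C1 does. Now we follow the route, one torsion at a time. The torsion angle O5-C3-N6-C1 is about -175° before the turn, 64° in the transition structure and about 0° after the turn. The torsion O5-C3-N6-C4 moves from about 0° through -62° in the transition state to about -175°. At the saddle point both groups on N6 lean toward O5, one on each face of the carbonyl plane. Next we look at the nitrogen. The angle sum at N6 reads about 335° in the transition state, against 360° before the turn and 360° after the turn. Then we come to the axis and the bonds beside it. C3-N6 moves from 1.36 Å before the turn to 1.44 Å in the transition state and to 1.36 Å after the turn. C3-O5 is 1.21 Å at the saddle point, against 1.22 Å before the turn and 1.22 Å after the turn, and before the turn C3-C2 is 1.53 Å, at the transition state 1.52 Å, after the turn 1.53 Å. Last, we look past the amide. The group joined through C2-C3 turns as well. OrbMol v2 was trained to match ωB97M-V/def2-TZVPD.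

We turn now to the energies. Barriers start from the starting form, as gas-phase electronic energy. The saddle point gives us a barrier of 14.3 kcal/mol. One starting conformer stands behind the barrier. Setting the two ends side by side, the end minus the start comes to 0.3 kcal/mol, and the two count as level. Only one of the two paths over the top was computed.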